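`C[C:8]1=[C:3](Cl)[C:7](=[O:5])[C:10](=[O:6])[O:1]1>>C[C:8]([C:3](Cl)=[C:7]=[O:5])=[O:1].[C-:10]#[O+:6]`

`C[C:8]1=[C:3](C(F)(F)F)[C:7](=[O:5])[C:10](=[O:6])[O:1]1>>C[C:8]([C:3](C(F)(F)F)=[C:7]=[O:5])=[O:1].[C-:10]#[O+:6]`

The pair shown is made of two reactions of a single class: from left to right as drawn, a loss of carbon monoxide from a furan-2,3-dione to an alpha-oxoketene each time.

The single change between the two structures is the group on C3: the chloro member bears a chlorine atom there, the trifluoromethyl member a trifluoromethyl group. The left-hand side of each reaction is one molecule, a five-membered ring of four carbon atoms and one oxygen atom. In this ring, O1 joins C8 and C10, C8 is double-bonded to C3, and C7 and C10 carry the carbonyl oxygen atoms O5 and O6. The right-hand side of each reaction holds two molecules: carbon monoxide, made of C10 and O6, and an open chain in which C3 links C8, now a carbonyl carbon bearing O1, to the ketene unit of C7 and O5. O1-C10 breaks and C10-C7 breaks. O1-C8 rises to a double bond, C7-C3 rises to a double bond, and C3-C8 drops to a single bond. C10-O6, double on the left-hand side, is triple on the right-hand side. The changed group stands on C3 on both sides. C3 is itself an atom whose bonds change, at C7-C3 and C3-C8, and it lies next to C7, one end of the broken C10-C7 bond.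

Right-hand side less left-hand side, taken between the separate, relaxed molecules of the two sides: that is either member's reaction energy; a difference of 1.0 kcal/mol or less is too close to call; above that, the lower reaction energy is the more negative or less positive one; only the level changes; the reaction energies stay electronic and in the gas phase; at neither level is a structure relaxed again: reactants and products stand as optimised at B3LYP-D3(BJ)/def2-SVP. At M06-2X/def2-TZVP, 19.4 kcal/mol is computed as the reaction energy of the chloro member, 14.2 kcal/mol as that of the trifluoromethyl member, so that the trifluoromethyl member lies 5.2 kcal/mol lower. At ωB97M-V/def2-TZVP the chloro member shows a reaction energy of 18.8 kcal/mol, the trifluoromethyl member one of 13.9 kcal/mol; the two differ by 4.9 kcal/mol, with the trifluoromethyl member the lower. Run the trifluoromethyl member's reaction forwards and the chloro member's backwards, on paper: the energy of that exchange is the trifluoromethyl member's reaction energy less the chloro member's. The shifts from M06-2X/def2-TZVP to ωB97M-V/def2-TZVP are -0.6 kcal/mol (the chloro member) and -0.3 kcal/mol (the trifluoromethyl member): the difference goes from -5.2 kcal/mol to -4.9 kcal/mol, a change of 0.3 kcal/mol. For this class the count runs over 345 pairs, which draw on 238 reactions: this change of level shifts a reaction energy by 0.6 kcal/mol and the difference within a pair by 0.2 kcal/mol, median sizes; in eight pairs out of ten the difference changes by at most 0.7 kcal/mol; a lower member is named at M06-2X/def2-TZVP in 197 pairs; at ωB97M-V/def2-TZVP that member stays lower in 184, gives way in none, and the call is too close in 13; that count includes this pair. Given a further pair from this class, the difference at M06-2X/def2-TZVP serves as the estimate at ωB97M-V/def2-TZVP, to within 0.7 kcal/mol eight times out of ten; the ranking is kept in 184 of 197 ranked pairs; the 0.2 kcal/mol of a difference compares with 0.6 kcal/mol for a reaction energy on its own: at least double; the counts compare one setting with the other and give no verdict on either level. This pair: a change of 0.3 kcal/mol in the difference, within the 0.7 kcal/mol that covers eight pairs in ten; the ranking is the same both times: the trifluoromethyl member lies lower at M06-2X/def2-TZVP and at ωB97M-V/def2-TZVP.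

How often such an estimate holds was counted on some computed cases of the class; for further cases it may hold less often.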